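As someone who makes molecules, I read the drawing ahead of any number. Start at the reactant end of the path, with two separate partners and no bond yet changing. The reaction as drawn is `C[C:1](C#N)=[N+:6]=[N-:2].COC[C:9](C)=[S:5]>>COC[C@@:9]1(C)[N:2]=[N:6][C@@:1](C)(C#N)[S:5]1`.

On the left stands the diazo compound `C[C:1](C#N)=[N+:6]=[N-:2]`. C1 carries a methyl group and a cyano group and is double-bonded to N6, the nitrogen with the positive charge; N2, at the tip, carries the negative charge. The other partner, `COC[C:9](C)=[S:5]`, has its thiocarbonyl group at C9, which holds a methyl group and a methoxymethyl group and is double-bonded to S5.

Now the list of changes. Two bonds form: C1-S5 and N2-C9. C1 and N2 are the two ends of the diazo unit, C9 and S5 the two ends of the thiocarbonyl group, and each end gets a new partner. C1-N6 drops to a single bond, and S5-C9 drops to a single bond. The product `COC[C@@:9]1(C)[N:2]=[N:6][C@@:1](C)(C#N)[S:5]1` has a ring of five atoms, running C9, N2, N6, C1, S5 and back to C9, with a double bond drawn between N2 and N6. Each ring carbon keeps its two groups: methyl and cyano on C1, methyl and methoxymethyl on C9. The cyano group and the methoxymethyl group are drawn unchanged on both sides.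

As drawn, from left to right, this step is a 1,3-dipolar cycloaddition of a diazo compound to a thiocarbonyl group.

A word on the numbers: what follows is electronic energy at B3LYP-D3(BJ)/def2-SVP in the gas phase, with each barrier counted from the complex of the two partners, wherever nothing else is named. In the same way, the bond orders are of Wiberg's kind, in the IAO basis.

The two to watch are C1-S5 and N2-C9, the new bonds. The point at 4% of the stretch of the path in which the bonds change has an electronic energy at B3LYP-D3(BJ)/def2-SVP in the gas phase of 6.5 kcal/mol above the complex of the two partners, with 2.85 Å for C1-S5 (bond order 0.05), 2.63 Å for N2-C9 (0.06).

How high is the barrier on the way up from the complex? The calculation gives a barrier of 12.5 kcal/mol in electronic energy above the complex of the two partners at B3LYP-D3(BJ)/def2-SVP in the gas phase. Next to it stands a barrier of 14.9 kcal/mol in electronic energy above the complex of the two partners at ωB97M-V/def2-TZVP//B3LYP-D3(BJ)/def2-SVP in the gas phase.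

Where on the path does the transition state lie? 42% of the stretch of the path in which the bonds change lies before the transition state. And is that early or late? Early or late is judged here by the bond orders: on average the two forming bonds have come 32% of their way at the transition state (early under 40%, late over 60%), which makes it early; the place on the way, in per cent of the stretch, is a second measure.

Along the path the bonds change in one stage.

The bonds to read then are C1-S5 and N2-C9 again. The point at 76% of the stretch of the path in which the bonds change has an electronic energy at B3LYP-D3(BJ)/def2-SVP in the gas phase of 0.2 kcal/mol below the complex of the two partners, with 2.19 Å for C1-S5 (bond order 0.71), 1.76 Å for N2-C9 (0.76).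

From the point at 76% of that stretch the energy has 19.4 kcal/mol yet to fall to the minimum at the product end of the path. The step comes with a -19.6 kcal/mol reaction energy in electronic energy between the minima at the two ends of the path at B3LYP-D3(BJ)/def2-SVP in the gas phase. This step's reaction energy is better taken from ωB97M-V/def2-TZVP, which on the same geometries gives -27.6 kcal/mol.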